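The ring of `C[c:11]1[n:4][n:6][cH:8][n:3][n:7]1` has six atoms, four of them nitrogen and two of them carbon. C11 carries a methyl group and C8 a hydrogen, and the two stand opposite each other in the ring. Each has two ring nitrogens as neighbours: N4 and N7 sit next to C11, N6 and N3 next to C8. In the alkyne `[CH:10]#[C:2]C`, C2 carries a methyl group and C10 a hydrogen. The step as drawn runs `C[c:11]1[n:4][n:6][cH:8][n:3][n:7]1.C[C:2]#[CH:10]>>C[C@:11]12[N:4]=[N:6][C@H:8]([N:3]=[N:7]1)[C:2](C)=[CH:10]2`. The step drawn here, read from left to right, is a Diels-Alder reaction of an azine with an alkyne.

Two bonds form, C11-C10 and C8-C2. The ring carbon with the methyl group thus meets the alkyne carbon with the hydrogen, and the ring carbon with the hydrogen meets the alkyne carbon with the methyl group. In the product `C[C:2]1=[CH:10][C@:11]2(C)[N:7]=[N:3][C@H:8]1[N:6]=[N:4]2`, three bridges of two atoms each, N4-N6, N7-N3 and C10-C2, link C11 and C8. C11 is now bonded to its methyl group, N4, N7 and C10; C8 is bonded to its hydrogen, N6, N3 and C2. The ring bonds C11-N4, C11-N7, N3-C8 and N6-C8 drop to a single bond, and N4-N6 and N7-N3 rise to a double bond. C10-C2 is drawn triple on the left and double on the right.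

Unless something else is named, an energy here is an electronic energy at B3LYP-D3(BJ)/def2-SVP in the gas phase and a barrier is counted from the complex of the two partners, and the bond orders are of Wiberg's kind, in the IAO basis. The atom pairs to look at along the path are C11 and C10, and C8 and C2. 1% into the stretch of the path in which the bonds change, the electronic energy at B3LYP-D3(BJ)/def2-SVP in the gas phase stands at 10.7 kcal/mol above the complex of the two partners; C11-C10 is 2.56 Å long (bond order 0.06), C8-C2 is 2.66 Å long (0.05).

How high is the barrier to forming C11-C10 and C8-C2? The calculation gives a 21.1 kcal/mol barrier in electronic energy above the complex of the two partners at B3LYP-D3(BJ)/def2-SVP in the gas phase, with a 23.0 kcal/mol barrier in electronic energy above the complex of the two partners at ωB97M-V/def2-TZVP//B3LYP-D3(BJ)/def2-SVP in the gas phase beside it.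

Where does the transition state lie? The transition state lies at 42% of the stretch of the path in which the bonds change. How far have the two forming bonds come at the transition state? Early or late is judged here by the bond orders: on average the two forming bonds have come 31% of their way at the transition state (early under 40%, late over 60%), which makes it early; the place on the way, in per cent of the stretch, is a second measure. The path has a single stage.

Then the bonds to look at are C11-C10 and C8-C2 at the transition state. 42% into the stretch of the path in which the bonds change, the electronic energy at B3LYP-D3(BJ)/def2-SVP in the gas phase stands at 21.1 kcal/mol above the complex of the two partners; C11-C10 is 2.14 Å long (bond order 0.34), C8-C2 is 2.22 Å long (0.30). The path goes on beyond the point at 42% of that stretch: the energy there is still 53.4 kcal/mol above the minimum at the product end of the path. The step has a reaction energy of -32.3 kcal/mol in electronic energy between the minima at the two ends of the path at B3LYP-D3(BJ)/def2-SVP in the gas phase.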